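At the reactant end of the path stand two separate molecules, and the reaction that joins them is drawn as `CC(=O)[CH:3]=[N+:1]=[N-:8].COC(OC)[C:7]#[CH:5]>>COC(OC)[C:7]1=[CH:5][N:8]=[N:1][C@@H:3]1C(C)=O`. The step drawn here, read from left to right, is a 1,3-dipolar cycloaddition of a diazo compound to an alkyne.

In the diazo compound, C3 carries one hydrogen and an acetyl group and is double-bonded to N1, which bears the formal positive charge. N1 is double-bonded in turn to N8, which bears the formal negative charge. In the alkyne, C7 carries a carbon with two methoxy groups, C5 carries a hydrogen, and a triple bond joins C7 to C5.

The product as drawn has no formal charges and holds a five-membered ring of C3, C7, C5, N8 and N1. Two bonds form, C3-C7 and N8-C5. C3-N1 drops to a single bond, and C7-C5 goes from a triple to a double bond. N8 is bonded to N1 alone in the reactant and to both N1 and C5 in the product. C3 keeps its hydrogen and its acetyl group and becomes a stereocentre. The transition state has the s-trans shape: the oxygen of the carbonyl group on C3 lies on the side of its bond to C3 away from the double bond C3-N1.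

Here the level is B3LYP-D3(BJ)/def2-SVP in the gas phase, energies are told in electronic energy and a barrier is measured from the complex of the two partners, save where something else is named. Further, by bond order is meant the Wiberg bond order in the IAO basis, by charge the IAO charge. The path runs in one stage.

What do C3-C7 and N8-C5 measure on the climb to the transition state? Once 25% of the stretch of the path in which the bonds change lies behind, the electronic energy at B3LYP-D3(BJ)/def2-SVP in the gas phase has come to 19.2 kcal/mol above the complex of the two partners; C3-C7 measures 2.34 Å (bond order 0.20), N8-C5 measures 2.30 Å (0.20).

Where on this stretch does the transition state lie? The transition state comes at 34% of the stretch of the path in which the bonds change. How far have the two forming bonds changed there? The two forming bonds have made 29% of their change in bond order at the transition state, on average: by that measure (under 40% early, over 60% late) it is early; where it lies on the way, in per cent of the stretch, is another measure.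

How high is that saddle point? The climb to it comes to a 20.4 kcal/mol barrier above the complex of the two partners, in electronic energy at B3LYP-D3(BJ)/def2-SVP in the gas phase. Beside it stands a 22.6 kcal/mol barrier above the complex of the two partners, in electronic energy at ωB97M-V/def2-TZVP//B3LYP-D3(BJ)/def2-SVP in the gas phase.

And at the far end of the stretch, what do C3-C7 and N8-C5 measure? Once 97% of the stretch of the path in which the bonds change lies behind, the electronic energy at B3LYP-D3(BJ)/def2-SVP in the gas phase has come to 30.2 kcal/mol below the complex of the two partners; C3-C7 measures 1.55 Å (bond order 0.97), N8-C5 measures 1.55 Å (1.02). The path goes on beyond the point at 97% of that stretch: the energy there is still 10.0 kcal/mol above the minimum at the product end of the path. The calculation gives a -40.2 kcal/mol reaction energy between the minima at the two ends of the path, in electronic energy at B3LYP-D3(BJ)/def2-SVP in the gas phase.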